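`C[C:3]([CH:5]=[CH2:7])=[CH2:1].O=C1C[C:2](=[CH2:4])C(=O)O1`

Start with what has to change. C7-C2 forms and C1-C4 forms; these are the two new bonds. In the diene `C[C:3]([CH:5]=[CH2:7])=[CH2:1]`, C7-C5 drops to a single bond and C3-C1 drops to a single bond, while C5-C3 rises to a double bond. In the other molecule, `O=C1C[C:2](=[CH2:4])C(=O)O1`, C2-C4 drops to a single bond. C2 belongs to the anhydride ring and keeps its place there, so the product `C[C:3]1=[CH:5][CH2:7][C@@:2]2(CC(=O)OC2=O)[CH2:4][CH2:1]1` has two rings that share this one carbon atom.

What does the saddle point look like? In the calculation the reacting atoms form a ring of six atoms there, and the arrangement is endo. The saddle point and the minima on both sides were optimised at B3LYP-D3(BJ)/def2-SVP in the gas phase. All other levels were applied to these structures as single points.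

How high is the barrier, and how far does the answer depend on the level that is asked? Before any energy can be read, the convention must be clear: what follows is electronic energy at B3LYP-D3(BJ)/def2-SVP in the gas phase wherever nothing else is named, with each barrier counted from the separated molecules.

A sceptic takes the shifts one by one. What does the dispersion term contribute when everything else is kept? The calculation finds that at B3LYP-D3(BJ)/def2-SVP, in electronic energy, the D3(BJ) dispersion term lowers the barrier, counted from the separated molecules, by 10.3 kcal/mol. What comes of exchanging the basis set alone? Here, in electronic energy in the gas phase, the change from B3LYP-D3(BJ)/def2-SVP to B3LYP-D3(BJ)/6-31G(d)//B3LYP-D3(BJ)/def2-SVP moves the barrier, counted from the separated molecules, by 0.4 kcal/mol, which counts as about the same. What happens on going over to the Minnesota level? In that case, in electronic energy in the gas phase, the change from B3LYP-D3(BJ)/def2-SVP to M06-2X/6-311+G(d,p)//B3LYP-D3(BJ)/def2-SVP raises the barrier, counted from the separated molecules, by 4.7 kcal/mol. And for the remaining level, in electronic energy in the gas phase, the change from B3LYP-D3(BJ)/def2-SVP to PBE0-D3(BJ)/def2-TZVP//B3LYP-D3(BJ)/def2-SVP raises the barrier, counted from the separated molecules, by 1.3 kcal/mol.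

Now the barriers themselves, in the same order. The geometry's own level has a barrier in electronic energy above the separated molecules at B3LYP-D3(BJ)/def2-SVP in the gas phase that comes to 8.1 kcal/mol. With the dispersion term left out, the single points yield a barrier in electronic energy above the separated molecules at B3LYP/def2-SVP//B3LYP-D3(BJ)/def2-SVP in the gas phase that comes to 18.4 kcal/mol. With the other basis set there is a barrier in electronic energy above the separated molecules at B3LYP-D3(BJ)/6-31G(d)//B3LYP-D3(BJ)/def2-SVP in the gas phase that comes to 7.8 kcal/mol. Next stands a barrier in electronic energy above the separated molecules at M06-2X/6-311+G(d,p)//B3LYP-D3(BJ)/def2-SVP in the gas phase that comes to 12.8 kcal/mol. The list of barriers closes with a barrier in electronic energy above the separated molecules at PBE0-D3(BJ)/def2-TZVP//B3LYP-D3(BJ)/def2-SVP in the gas phase that comes to 9.4 kcal/mol.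

What is released once both bonds are closed? The same five levels are asked again. The geometry's own level has a reaction energy in electronic energy between the separate, relaxed molecules of the two sides at B3LYP-D3(BJ)/def2-SVP in the gas phase that comes to -47.3 kcal/mol. Leaving out the dispersion term, one finds a reaction energy in electronic energy between the separate, relaxed molecules of the two sides at B3LYP/def2-SVP//B3LYP-D3(BJ)/def2-SVP in the gas phase that comes to -38.6 kcal/mol. The other basis set brings a reaction energy in electronic energy between the separate, relaxed molecules of the two sides at B3LYP-D3(BJ)/6-31G(d)//B3LYP-D3(BJ)/def2-SVP in the gas phase that comes to -47.0 kcal/mol. Then comes a reaction energy in electronic energy between the separate, relaxed molecules of the two sides at M06-2X/6-311+G(d,p)//B3LYP-D3(BJ)/def2-SVP in the gas phase that comes to -48.9 kcal/mol. Computed for the remaining level is a reaction energy in electronic energy between the separate, relaxed molecules of the two sides at PBE0-D3(BJ)/def2-TZVP//B3LYP-D3(BJ)/def2-SVP in the gas phase that comes to -51.4 kcal/mol.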